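What could the forecaster see? It had the structures, the list of bonds that change, the level of theory and the medium. It had no energy, no length and no charge from the calculation. The step as drawn is `C=[CH:5][NH:8]C.[H]/[N:7]=[CH:6]\C(=C)C>>C=C(C)[CH:6]([NH:7][CH:5]=C)[NH:8]C`. Partner A is `[H]/[N:7]=[CH:6]\C(=C)C`, which bears C6 and N7, and partner B is `C=[CH:5][NH:8]C`, which bears C5 and N8. In partner B, N8 carries a methyl group and is bonded to C5, the vinyl carbon. In partner A, C6 and N7 are joined by a double bond. In the product, C6 carries both nitrogens and the vinyl group stands on N7. So N8-C6 forms, N7-C5 forms, N8-C5 breaks and C6-N7 drops to a single bond. The four atoms C5, N8, C6 and N7 make up the ring of the transition state.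

What could be reasoned from that alone? The forecaster reasoned that a ring of four atoms would be a costly arrangement with poor orbital overlap for the exchange. It argued that N8 should be a good nucleophile toward C6 and that C6 should be electrophilic. The forecaster pictured N7 closing onto C5 as N8 let go. That polar character should lower the barrier somewhat, but the four-atom arrangement should still carry a heavy cost. The exchange was expected to be roughly thermoneutral, so the transition state should lie near the middle of the path. At that point N8-C6 should be drawn in tight, and N8-C5 should be stretched. The forecaster guessed one figure for the barrier and one length for each of these two bonds.

To test any of this, the shape of the saddle point has to be known. Take the new bond at C6. The optimised geometry has N8-C6 measuring 1.46 Å at the product end of the path and N8-C6 measuring 1.61 Å at the transition state. The forecast of 1.65 Å for N8-C6 came out 0.04 Å too long, which counts as a hit.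

What about the bond that has to break? The computed path has N8-C5 measuring 1.37 Å at the reactant end of the path and N8-C5 measuring 1.54 Å at the transition state. For this distance, the forecast of 1.95 Å for N8-C5 came out 0.41 Å too long.

That leaves the bond that closes the exchange at the other corner of the ring. N7-C5 at the transition state, 1.82 Å, is longer than N8-C6, 1.61 Å, and the path arrives at N7-C5 measuring 1.38 Å at the product end of the path.

Distances alone are one measure, and a second measure of the same bonds is needed. The bond orders are of Wiberg's kind, in the IAO basis and the charges are IAO charges, at B3LYP-D3(BJ)/def2-SVP. How far has each bond come? The saddle point carries an N8-C6 bond order of 0.75 at the transition state, an N7-C5 bond order of 0.55 and an N8-C5 bond order of 0.84. The fourth bond on the list shows a C6-N7 bond order of 1.13. N8-C6 stands at 76% of its change in bond order, N7-C5 stands at 47% of its change in bond order, and N8-C5 stands at 29% of its change in bond order. The three forming and breaking bonds have made 51% of their change in bond order on average. Along the path N8-C5 lags behind N8-C6, and the path has a single stage. Where along that path does the saddle point stand? The blind forecast that the transition state would be central holds: the saddle point is central.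

Which way does charge travel between the two molecules? Partner B has given up 0.15 e of charge at the transition state, and partner A has taken up 0.15 e of charge at the transition state. On the atom that gives up its vinyl group, the calculation has -0.32 e on N8 at the reactant end of the path and -0.13 e on N8 at the transition state. On the nitrogen that receives the vinyl group, it has -0.42 e on N7 at the reactant end of the path and -0.55 e on N7 at the transition state. The frontier orbitals of the separate partners speak to the same direction: the gap from the HOMO of partner B to the LUMO of partner A at B3LYP-D3(BJ)/def2-SVP, 4.0 eV, is smaller than the gap from the HOMO of partner A to the LUMO of partner B at B3LYP-D3(BJ)/def2-SVP, 8.2 eV.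

How high is the climb, then? Barriers are counted from the separated molecules; unless something else is named they are given in electronic energy, in the gas phase, at ωB97M-V/def2-TZVP//B3LYP-D3(BJ)/def2-SVP. One question comes ahead of the height itself: what does it cost to bring the two molecules into the shape of the saddle point? The electronic distortion energy of partner B at B3LYP-D3(BJ)/def2-SVP in the gas phase, 31.9 kcal/mol, is larger than that of partner A, 22.7 kcal/mol. The 22.7 kcal/mol of electronic energy to distort partner A, the 31.9 kcal/mol of electronic energy to distort partner B and the electronic interaction energy of -0.9 kcal/mol between them add up to the barrier of 53.7 kcal/mol in electronic energy above the separated molecules at B3LYP-D3(BJ)/def2-SVP in the gas phase. The final energies give the step a barrier of 53.6 kcal/mol in electronic energy above the separated molecules at ωB97M-V/def2-TZVP//B3LYP-D3(BJ)/def2-SVP in the gas phase. The blind forecast of 38.0 kcal/mol for the barrier in electronic energy above the separated molecules at ωB97M-V/def2-TZVP//B3LYP-D3(BJ)/def2-SVP in the gas phase came out 15.6 kcal/mol too low.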